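The methyl group is the one substituent in `C[C@H:2]1[CH2:3][CH:9]=[N:7]1`: it sits on C2, the saturated ring carbon attached to N7, and C2 also bears one hydrogen and is a stereocentre as drawn. The other ring neighbour of C2 is C3, a methylene carbon with two hydrogens and no substituent. C3 is attached to C9, which bears one hydrogen and is joined by a double bond to N7. N7 carries neither hydrogen nor substituent, and its second ring bond goes to C2. The molecule is a four-membered ring of three carbons and one nitrogen, with the methyl group as its one branch. In the reaction C3-C2 breaks, and the ring opens to a chain. C3-C9 rises to a double bond. N7-C2 rises to a double bond. C9-N7 drops to a single bond. No atom enters or leaves, and every hydrogen stays on the carbon that bears it in the reactant. The product is `[CH2:3]=[CH:9]/[N:7]=[CH:2]\C`, an open chain that runs from the methyl carbon through C2, N7 and C9 to C3. The methyl group stays on C2, which now bears that group, one hydrogen and a double bond to nitrogen. N7 stands inside the chain, between C2 and C9. C9 bears one hydrogen, and C3 is now the methylene end of the chain. The double bond at C2 is drawn in the (Z) form, with the methyl group and C9 on the same side of it. The product has no stereocentre. For this reaction's class there is a card, counted over 44 reactions that we computed ourselves; as drawn, each is a four-electron ring opening of a 1-azetine, and each has a path that joins its two ends; all of them are computed here along the path that forms the new carbon-nitrogen double bond in the (Z) form, and start from a 1-azetine with a group at position 4, the saturated carbon on nitrogen. At ωB97M-V/def2-TZVP//B3LYP-D3(BJ)/def2-SVP in the gas phase, all energies are electronic; a barrier counts from the minimum at the reactant end of the path. The card's barriers have a median of 39.2 kcal/mol; eight of ten lie between 35.7 kcal/mol and 42.9 kcal/mol. How far such an estimate carries, the members show: left out in turn and given the median of the others, they are missed by 1.9 kcal/mol on the mean; for 68% of them the estimate lies within two kcal/mol. Made without this reaction, the estimate is 39.2 kcal/mol. Its calculated barrier is 40.8 kcal/mol. Against the card's middle eight tenths this barrier lies inside the span. The estimate came out 1.6 kcal/mol too low, a miss about as large as the card's mean error of 1.9 kcal/mol. At the saddle point, C3-C2 measures 2.13 Å to 2.17 Å in eight of ten of the card's reactions, 2.16 Å by the card's estimate and 2.16 Å in the calculation. Judged by how far the bond changes have come, the transition state is central.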